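What could the forecaster see? It saw the structures of one reaction, the bonds that change, the level and the medium. It saw no number of the calculation: no energy, no length, no charge. The reaction as drawn is `CC[N+:2](=[CH2:4])[O-:1].FC(F)(F)OC[C:9]#[CH:6]>>CC[N:2]1[CH2:4][CH:6]=[C:9](COC(F)(F)F)[O:1]1`. The step drawn here, read from left to right, is a 1,3-dipolar cycloaddition of a nitrone to an alkyne. Partner A is `[CH2:4]=[N+:2]([O-:1])CC`, which bears O1, N2 and C4, and partner B is `[CH:6]#[C:9]COC(F)(F)F`, which bears C6 and C9.

Start with what the drawing settles. In partner A, N2 bears the ethyl group, a double bond to C4 and a single bond to O1, with a formal positive charge on N2 and a formal negative charge on O1. In partner B, C6 is the terminal carbon of the triple bond, and C9 carries the methylene that leads to the trifluoromethoxy group. As drawn, C4-C6 forms and O1-C9 forms, so a five-membered ring closes with O1, N2, C4, C6 and C9 in it. C4-N2 drops to a single bond, and C6-C9 is drawn double in the ring.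

What has to be known beyond that? How long the new bonds are at the saddle point, how much of them exists there, and how high the climb is. What can be reasoned from the drawing alone?

The forecaster reasoned that the bare carbon C4 would be very reactive. It reasoned that the trifluoromethoxy arm would pull electron density from the triple bond and would make the alkyne a better acceptor. The forecaster judged that both features should ease the climb. The forecaster expected C4-C6 to carry the primary orbital interaction at the open terminus. It expected O1-C9 to stay the longer contact at the substituted carbon. Both forming bonds were expected to be long at the saddle point. The forecaster thought that the step would be exothermic. The forecaster concluded from this and from the long bonds that the transition state would be early.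

Now the test, one item at a time. Does one saddle point connect the two sides? The calculation finds a single imaginary frequency of 400i cm-1, and along the path the bonds change in one stage. How is that mode shared out? Of the stretching of the two forming bonds in the imaginary mode, C4-C6 makes up 71%, and of the stretching of the two forming bonds in the imaginary mode, O1-C9 makes up 29%.

A length means little without a yardstick, and the finished ring supplies one, with C4-C6 measuring 1.51 Å at the product end of the path. The optimised structure of the saddle point has C4-C6 measuring 2.12 Å at the transition state. The forecast of 2.20 Å for C4-C6 turned out 0.08 Å too long, which counts as a hit.

The same two questions go to the other new bond. The ring has O1-C9 measuring 1.36 Å at the product end of the path. The computed saddle geometry shows O1-C9 measuring 2.18 Å at the transition state. The forecast of 2.38 Å for O1-C9 turned out 0.20 Å too long.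

Lengths alone leave a question open: how much bond exists at those distances? A definition comes first. Charges are IAO charges and bond orders are Wiberg bond orders in the IAO basis, at B3LYP-D3(BJ)/def2-SVP. The two new bonds stand at a bond order of 0.38 for C4-C6 at the transition state and a bond order of 0.28 for O1-C9. The bonds already present in the partners stand at a bond order of 1.38 for C4-N2, a bond order of 2.48 for C6-C9 and a bond order of 1.24 for N2-O1. Set against the two ends of the path, C4-C6 has made 37% of its change in bond order, and O1-C9 has made 26% of its change in bond order. The two forming bonds have made 32% of their change in bond order on average, with a synchronicity of 0.82 at the transition state. Now the position on the path. The blind forecast that the transition state would be early holds: the transition state is early.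

Has charge moved between the partners by then? Partner A has given up 0.05 e of charge at the transition state, and partner B has taken up 0.05 e of charge at the transition state.

Energies come next, and a sceptic asks how they are counted. Here the level is B3LYP-D3(BJ)/def2-TZVP//B3LYP-D3(BJ)/def2-SVP in the gas phase, energies are told in electronic energy and a barrier is measured from the separated molecules, save where something else is named. What is the whole step worth? It comes with a -45.3 kcal/mol reaction energy between the separate, relaxed molecules of the two sides, in electronic energy at B3LYP-D3(BJ)/def2-TZVP//B3LYP-D3(BJ)/def2-SVP in the gas phase. What does each partner pay to reach its shape at the saddle point? The electronic distortion energy of partner A at B3LYP-D3(BJ)/def2-SVP in the gas phase, 11.5 kcal/mol, is larger than that of partner B, 9.5 kcal/mol. Against those costs stands an electronic interaction energy of -16.8 kcal/mol between the two distorted partners at the transition state at B3LYP-D3(BJ)/def2-SVP in the gas phase.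

Does a continuum medium move the climb? Going from the gas phase to the SMD (solvation model based on density) continuum model of toluene at B3LYP-D3(BJ)/def2-SVP, in electronic energy, raises the barrier, counted from the separated molecules, by 1.4 kcal/mol. For the polar medium, going from the gas phase to the SMD (solvation model based on density) continuum model of acetonitrile at B3LYP-D3(BJ)/def2-SVP, in electronic energy, raises the barrier, counted from the separated molecules, by 2.6 kcal/mol.

How high is the pass, then, and how much does the answer depend on the functional and basis set? Keeping the structures of the saddle point and of the minima on both sides as B3LYP-D3(BJ)/def2-SVP gave them, the barrier in electronic energy above the separated molecules in the gas phase is 4.3 kcal/mol at B3LYP-D3(BJ)/def2-SVP, 2.8 kcal/mol at PBE0-D3(BJ)/def2-SVP, 6.6 kcal/mol at PBE0-D3(BJ)/def2-TZVP, 11.1 kcal/mol at ωB97X-D/def2-TZVP and 8.7 kcal/mol at B3LYP-D3(BJ)/def2-TZVP. The blind forecast of 13.5 kcal/mol for the barrier in electronic energy above the separated molecules at B3LYP-D3(BJ)/def2-TZVP//B3LYP-D3(BJ)/def2-SVP in the gas phase turned out 4.8 kcal/mol too high.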